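`Cl[C:9]1=[CH:7]C[CH:2]=[CH:5]1.O=C(C(F)(F)F)[CH:1]=[CH2:6]`

Let us start with the bonds. C7-C6 forms and C2-C1 forms, and these are the two new bonds of the step. On the ring partner `Cl[C:9]1=[CH:7]C[CH:2]=[CH:5]1`, C7-C9 drops to a single bond, C5-C2 drops to a single bond, and C9-C5 rises to a double bond. On the other partner `O=C(C(F)(F)F)[CH:1]=[CH2:6]`, C6-C1 drops to a single bond. The reacting atoms form a ring of six atoms at the transition state, which is endo, with the carbonyl group of the ketone s-cis to the reacting double bond C6-C1. The chlorine stays on C9, and the ketone group with its trifluoromethyl group stays on C1, as the product `O=C(C(F)(F)F)[C@H:1]1[C@@H:2]2C[C@@H:7]([C:9](Cl)=[CH:5]2)[CH2:6]1` shows.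

So much we read off the drawing. Now we ask: how high is the barrier? And as soon as we ask, two further questions stand on the board. In which kind of energy do we quote it? And from where do we count?

We fix a convention at this point: the level is ωB97M-V/def2-TZVP//B3LYP-D3(BJ)/def2-SVP in the gas phase and the energies are given in electronic energy, unless something else is named; a barrier is counted from the separated molecules. With that convention the saddle point lies behind a 7.4 kcal/mol barrier in electronic energy above the separated molecules at ωB97M-V/def2-TZVP//B3LYP-D3(BJ)/def2-SVP in the gas phase.

Now we walk through the kinds of energy, one step at a time. Zero-point energy is the vibrational energy that a molecule keeps even in its lowest vibrational state. With it included we write a 9.4 kcal/mol barrier in electronic energy with zero-point energy above the separated molecules at ωB97M-V/def2-TZVP//B3LYP-D3(BJ)/def2-SVP in the gas phase. Next on the board comes an 8.6 kcal/mol barrier in enthalpy above the separated molecules at ωB97M-V/def2-TZVP//B3LYP-D3(BJ)/def2-SVP in the gas phase. The step to free energy is the next one, and the computed value is a 22.9 kcal/mol barrier in free energy (harmonic, 1 atm) above the separated molecules at ωB97M-V/def2-TZVP//B3LYP-D3(BJ)/def2-SVP in the gas phase. What does the treatment of the low modes do to it? We obtain a 23.6 kcal/mol barrier in free energy (low modes after Grimme, 1 atm) above the separated molecules at ωB97M-V/def2-TZVP//B3LYP-D3(BJ)/def2-SVP in the gas phase. What remains is the standard state, and there the same saddle point appears as a 21.7 kcal/mol barrier in free energy (low modes after Grimme, 1 M) above the separated molecules at ωB97M-V/def2-TZVP//B3LYP-D3(BJ)/def2-SVP in the gas phase.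

Now we turn to the second question on the board, the starting point of the count. What do we get from the other zero? For the same saddle point we find a 12.4 kcal/mol barrier in electronic energy above the complex of the two partners at ωB97M-V/def2-TZVP//B3LYP-D3(BJ)/def2-SVP in the gas phase. For free energy we write beside it a 14.9 kcal/mol barrier in free energy (low modes after Grimme, 1 M) above the complex of the two partners at ωB97M-V/def2-TZVP//B3LYP-D3(BJ)/def2-SVP in the gas phase. How far apart do the two zeros lie at the level of the geometry itself? In the calculation, counted from the complex of the two partners the barrier in electronic energy at B3LYP-D3(BJ)/def2-SVP in the gas phase is 8.3 kcal/mol higher than counted from the separated molecules. One caution: in a basis of this size each partner borrows the other's basis functions once the two are close, which lowers the complex and the transition state by a few kcal/mol against the separated molecules (basis-set superposition).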